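The ring in which the bonds change holds five atoms at the saddle point, and the drawing `C=CC[N+:5](=[CH2:8])[O-:9].COC[C:2](C)=[CH2:6]>>C=CC[N:5]1[CH2:8][CH2:6][C@:2](C)(COC)[O:9]1` names them: O9, N5, C8, C6 and C2. What can be trusted before any energy is computed? Only what the structures show, so start there. On the left, N5 carries the allyl group and a formal positive charge; it is double-bonded to the methylene carbon C8 and bonded to O9, which bears a formal negative charge. In the other molecule, C2 carries a methyl group and a methoxymethyl group and is double-bonded to the methylene carbon C6. Which bonds have to be made? Two: C8-C6 forms and O9-C2 forms. C8-N5 drops to a single bond, and C6-C2 drops to a single bond. In the product the atoms run N5, C8, C6, C2, O9 and back to N5. The step drawn here, read from left to right, is a 1,3-dipolar cycloaddition of a nitrone to an alkene. The saddle point has the endo shape, with methyl as the reference group.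

Where was this structure found? The saddle point and the minima on both sides were optimised at B3LYP-D3(BJ)/def2-SVP, and every other level here is a single point on those geometries. The level is B3LYP-D3(BJ)/def2-SVP in the gas phase, the energies are given in electronic energy and a barrier is counted from the separated molecules, unless something else is named. Two questions are open: what happens to the barrier on going to B3LYP-D3(BJ)/def2-TZVP, and what happens on going to ωB97X-D/def2-SVP?

Take the step to another basis set first: set against B3LYP-D3(BJ)/def2-SVP, B3LYP-D3(BJ)/def2-TZVP//B3LYP-D3(BJ)/def2-SVP raises the barrier, counted from the separated molecules, by 5.4 kcal/mol; both barriers are in electronic energy in the gas phase. Now the step to another functional on the same basis set: set against B3LYP-D3(BJ)/def2-SVP, ωB97X-D/def2-SVP//B3LYP-D3(BJ)/def2-SVP raises the barrier, counted from the separated molecules, by 2.4 kcal/mol; both barriers are in electronic energy in the gas phase. A shift is a difference, and a careful reader still has to ask where the barriers themselves stand. The barrier in electronic energy above the separated molecules in the gas phase, always with the saddle point and the minima on both sides as optimised at B3LYP-D3(BJ)/def2-SVP, comes to 5.9 kcal/mol at B3LYP-D3(BJ)/def2-SVP, 11.3 kcal/mol at B3LYP-D3(BJ)/def2-TZVP and 8.3 kcal/mol at ωB97X-D/def2-SVP.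

What separates the two sides of the step once the saddle point is passed? The geometry's own level assigns the step a -35.0 kcal/mol reaction energy at B3LYP-D3(BJ)/def2-SVP in the gas phase, in electronic energy, between the separate, relaxed molecules of the two sides. Next comes a -26.7 kcal/mol reaction energy at B3LYP-D3(BJ)/def2-TZVP//B3LYP-D3(BJ)/def2-SVP in the gas phase, in electronic energy, between the separate, relaxed molecules of the two sides. The remaining single point brings a -41.7 kcal/mol reaction energy at ωB97X-D/def2-SVP//B3LYP-D3(BJ)/def2-SVP in the gas phase, in electronic energy, between the separate, relaxed molecules of the two sides. Outside that comparison, ωB97M-V/def2-TZVP, which benchmarks usually find more accurate, gives this step a barrier of 11.5 kcal/mol and a reaction energy of -37.9 kcal/mol on the same geometries.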